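Which of the two hydrogen shifts open to `[CH2:11]=[CH:8]/[C:5](=[CH:6]\[CH:2]=[CH:10]/[CH3:1])c1ccc(O)cc1`, the one-five or the one-seven, has the lower barrier, and by how much?

The methyl carbon C1 carries H1, the hydrogen that moves on both paths. C1 is bonded to C10, and C10 is doubly bonded to C2. C2 is joined to C6, and C6 is doubly bonded to C5. C5 is the branching point: it bears the hydroxyphenyl group and a vinyl group, made of C8 and the methylene end C11. Two carbons can receive H1: C5, which bears both groups, and C11, which carries no substituent.

The first path is the one-five hydrogen shift to Z-alkene, `C=C/[C:5](c1ccc(O)cc1)=[CH:6]\[CH:2]=[CH:10]/[CH3:1]>>C=C[C@H:5](c1ccc(O)cc1)/[CH:6]=[CH:2]\[CH:10]=[CH2:1]`. On this path H1-C1 breaks and H1-C5 forms. C1-C10 and C2-C6 rise to double bonds, while C10-C2 and C6-C5 drop to single bonds. The vinyl group stays as drawn, and C5 ends as a saturated carbon bearing the former H1 in the product `C=C/C=C\[C@H](C=C)c1ccc(O)cc1`.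

The second path is the one-seven hydrogen shift to EZ-alkenes, `Oc1ccc(/[C:5]([CH:8]=[CH2:11])=[CH:6]/[CH:2]=[CH:10]\[CH3:1])cc1>>Oc1ccc([C:5](=[CH:8]/[CH3:11])/[CH:6]=[CH:2]\[CH:10]=[CH2:1])cc1`. Here H1-C1 breaks as well, and H1-C11 forms. C1-C10, C2-C6 and C5-C8 rise to double bonds, while C10-C2, C6-C5 and C8-C11 drop to single bonds. The product `[CH2:1]=[CH:10]/[CH:2]=[CH:6]\[C:5](=[CH:8]/[CH3:11])c1ccc(O)cc1` has C5 doubly bonded to C8, and C11 ends as a new methyl group.

From the drawn structures one would expect the two paths to differ in the shape of chain they need. The forecaster reasoned that the one-five shift would fold the chain into a tight loop and force a poor geometry on the migrating hydrogen. The forecaster pictured a gentle helix for the one-seven shift, with good overlap at both termini. The forecaster argued that H1 arriving at C5 would make that carbon tetrahedral and pull the hydroxyphenyl group out of conjugation with the polyene. The forecaster expected the unencumbered C11 to take H1, while the aryl ring would stay on a doubly bonded carbon within a conjugated triene. The forecaster expected that the one-seven hydrogen shift would have the lower barrier, and it guessed a size for the gap between the two paths.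

For the energies from here on, unless something else is named, an energy here is an electronic energy at ωB97M-V/def2-TZVP on geometries from B3LYP-D3(BJ)/def2-SVP in the gas phase, and a barrier is counted from the reactant at its lowest located minimum. The blind forecast that the one-seven hydrogen shift to EZ-alkenes path would have the lower barrier holds: the barrier in electronic energy above the reactant at its lowest located minimum at ωB97M-V/def2-TZVP//B3LYP-D3(BJ)/def2-SVP in the gas phase on the one-five hydrogen shift to Z-alkene path, 42.4 kcal/mol, is higher than that on the one-seven hydrogen shift to EZ-alkenes path, 27.8 kcal/mol. As for the size of the separation, the blind forecast of 8.0 kcal/mol for the gap by which the one-seven hydrogen shift to EZ-alkenes path would lie below the other, both barriers taken in electronic energy above the reactant at its lowest located minimum at ωB97M-V/def2-TZVP//B3LYP-D3(BJ)/def2-SVP in the gas phase, came out 6.6 kcal/mol too small.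

The one-seven hydrogen shift to EZ-alkenes path is favoured over the one-five hydrogen shift to Z-alkene path, of the paths computed, and the barrier in electronic energy above the reactant at its lowest located minimum at ωB97M-V/def2-TZVP//B3LYP-D3(BJ)/def2-SVP in the gas phase of the one-five hydrogen shift to Z-alkene path lies 14.6 kcal/mol above that of the one-seven hydrogen shift to EZ-alkenes path.

The transition states are the next thing to inspect. For what they show, the charges are IAO charges and the bond orders are of Wiberg's kind, in the IAO basis, at B3LYP-D3(BJ)/def2-SVP. The transition state is central in both paths. On the balance of the two bonds to the moving hydrogen, at the transition state of the one-seven hydrogen shift to EZ-alkenes path, H1-C1 and H1-C11 are about equally far along. Set side by side, the two paths are about the same in the mean share of their change in bond order that the two forming and breaking bonds have made, the charge on H1, the charge on C1 and the synchronicity, all at the transition state.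

What differs at the saddle point is the carbon that receives H1. The calculation places -0.07 e on C5 at the transition state of the one-five hydrogen shift to Z-alkene path, and on the other path -0.33 e on C11 at the transition state of the one-seven hydrogen shift to EZ-alkenes path.

The next contrast concerns the products. From reactant to product, the reaction energy in electronic energy between the separate, relaxed molecules of the two sides at ωB97M-V/def2-TZVP//B3LYP-D3(BJ)/def2-SVP in the gas phase on the one-five hydrogen shift to Z-alkene path, 7.2 kcal/mol, is higher than that on the one-seven hydrogen shift to EZ-alkenes path, 1.0 kcal/mol.

A final comparison concerns the geometry calculation itself: the barrier in electronic energy above the reactant at its lowest located minimum at B3LYP-D3(BJ)/def2-SVP in the gas phase on the one-five hydrogen shift to Z-alkene path, 40.8 kcal/mol, is higher than that on the one-seven hydrogen shift to EZ-alkenes path, 21.8 kcal/mol.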